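`Br[C:2]#[N+:1][O-:8].C[C:5](C)=[CH2:4]>>C[C:5]1(C)[C:2](Br)=[N:1][O:8][CH2:4]1`

`[CH:2]#[N+:1][O-:8].C[C:5](C)=[CH2:4]>>C[C:5]1(C)[CH:2]=[N:1][O:8][CH2:4]1`

Each of the two reactions drawn here, read from left to right, is a 1,3-dipolar cycloaddition of a nitrile oxide to an alkene.

One swap separates the two drawings: C2 carries a bromine atom in the bromo member and a hydrogen atom in the hydrogen member. Everything else is shared. In both, C2, N1 and O8 make up the nitrile oxide, with a triple bond C2-N1, a positive nitrogen N1 and a negative oxygen O8. The partner is isobutene: C4 is its methylene end, C5 the carbon with two methyl groups, and a double bond joins them. Two bonds form, C2-C5 and O8-C4. C2-N1 drops to a double bond and C5-C4 drops to a single bond, and as drawn no bond breaks outright. The changed group sits directly on C2, an atom that gains a bond. Each product is an isoxazoline, a ring of five atoms: O8, N1, C2, C5, C4, with both methyl groups on C5 and the changed group still on C2.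

Either member's barrier starts from the separated molecules; at 1.0 kcal/mol or less a gap counts as too close to call; each structure is the one optimised at B3LYP-D3(BJ)/def2-SVP, whatever the level of its energy; the numbers compared are electronic energies in the gas phase.

At B3LYP/def2-SVP the calculation gives 15.3 kcal/mol for the bromo member and 19.7 kcal/mol for the hydrogen member; the gap is 4.4 kcal/mol, and the lower barrier is the bromo member's.

The barriers at B3LYP-D3(BJ)/def2-SVP are 7.9 kcal/mol for the bromo member and 14.1 kcal/mol for the hydrogen member; the gap is 6.2 kcal/mol, and the lower barrier is the bromo member's.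

The bromo member's barrier moves by -7.4 kcal/mol from B3LYP/def2-SVP to B3LYP-D3(BJ)/def2-SVP, the hydrogen member's by -5.6 kcal/mol; taken as the hydrogen member's barrier less the bromo member's, the gap is +4.4 kcal/mol at B3LYP/def2-SVP and +6.2 kcal/mol at B3LYP-D3(BJ)/def2-SVP, a move of 1.8 kcal/mol.

Over 781 counted pairs, made of 884 reactions of this class, by size, the median move is 7.6 kcal/mol for a barrier and 0.5 kcal/mol for a gap, and eight gaps of ten move by 1.2 kcal/mol or less; among the 420 pairs with a called gap at B3LYP/def2-SVP the order is the same at B3LYP-D3(BJ)/def2-SVP for 353, the other way round for 8 and too close to call for 59; this pair is one of those counted.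

When a further pair of the class is taken up, the gap at B3LYP-D3(BJ)/def2-SVP is usually found within 1.2 kcal/mol of the gap at B3LYP/def2-SVP; against a gap's 0.5 kcal/mol, a barrier's own median move is 7.6 kcal/mol: twice as much or more; what is counted is what the change of level does to a pair's gap, not the error of either level.

This pair's own move of the gap, 1.8 kcal/mol, lies beyond the 1.2 kcal/mol that covers eight cases of ten; the bromo member has the lower barrier at B3LYP/def2-SVP and at B3LYP-D3(BJ)/def2-SVP alike: the order holds.

How often such an estimate holds was counted on some computed cases of the class; for further cases it may hold less often.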